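How high is the barrier of `[CH:8]#[N+:7][CH2-:9].N#CC[C:5]1=[CH:6]CCCC1>>N#CC[C@@:5]12CCCC[C@@H:6]1[CH2:9][N:7]=[CH:8]2`, and how much does the number depend on the level of theory?

Start with the bonds. Two bonds have to be made, C8-C5 and C9-C6, and none breaks outright: C5-C6 drops to a single bond, and N7-C8 drops from a triple to a double bond. Now look at where the new bonds land. C5 is the ring carbon that carries the cyanomethyl group, and C6 is its neighbour with one hydrogen. On the other molecule, `[CH:8]#[N+:7][CH2-:9]`, C8 and C9 are the two ends, joined through N7. C8 bonds to C5 and C9 bonds to C6, so a new five-membered ring closes, made of C5, C6, C9, N7 and C8. It shares C5-C6 with the six-membered ring of `N#CCC1=CCCCC1`.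

As drawn, from left to right, this step is a 1,3-dipolar cycloaddition of a nitrile ylide to an alkene.

The saddle point of this step and the minima on both sides were optimised at B3LYP-D3(BJ)/def2-SVP, and each other level here is a single point on those structures. Two things are open. How high does the saddle point stand? What does each other level do to that height?

The level is B3LYP-D3(BJ)/def2-SVP in the gas phase, the energies are given in electronic energy and a barrier is counted from the separated molecules, unless something else is named. Take the three other levels one at a time. For the first of them, going from B3LYP-D3(BJ)/def2-SVP to B3LYP/6-31G(d)//B3LYP-D3(BJ)/def2-SVP, in electronic energy in the gas phase, raises the barrier, counted from the separated molecules, by 7.9 kcal/mol. Turning to the next, going from B3LYP-D3(BJ)/def2-SVP to PBE0-D3(BJ)/def2-TZVP//B3LYP-D3(BJ)/def2-SVP, in electronic energy in the gas phase, moves the barrier, counted from the separated molecules, by 1.0 kcal/mol: the two values count as about the same. And for the third, going from B3LYP-D3(BJ)/def2-SVP to ωB97X-D/def2-SVP//B3LYP-D3(BJ)/def2-SVP, in electronic energy in the gas phase, raises the barrier, counted from the separated molecules, by 2.8 kcal/mol.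

With the shifts in hand, the heights themselves come next, in the same order. The level of the geometry supplies a 6.5 kcal/mol barrier in electronic energy above the separated molecules at B3LYP-D3(BJ)/def2-SVP in the gas phase. Next stands a 14.4 kcal/mol barrier in electronic energy above the separated molecules at B3LYP/6-31G(d)//B3LYP-D3(BJ)/def2-SVP in the gas phase. The calculation then gives a 7.5 kcal/mol barrier in electronic energy above the separated molecules at PBE0-D3(BJ)/def2-TZVP//B3LYP-D3(BJ)/def2-SVP in the gas phase. The third single point yields a 9.3 kcal/mol barrier in electronic energy above the separated molecules at ωB97X-D/def2-SVP//B3LYP-D3(BJ)/def2-SVP in the gas phase.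

Now the far end of the path, where the new ring is complete. The level of the geometry supplies a -66.4 kcal/mol reaction energy in electronic energy between the separate, relaxed molecules of the two sides at B3LYP-D3(BJ)/def2-SVP in the gas phase. Next stands a -60.6 kcal/mol reaction energy in electronic energy between the separate, relaxed molecules of the two sides at B3LYP/6-31G(d)//B3LYP-D3(BJ)/def2-SVP in the gas phase. The calculation then gives a -72.3 kcal/mol reaction energy in electronic energy between the separate, relaxed molecules of the two sides at PBE0-D3(BJ)/def2-TZVP//B3LYP-D3(BJ)/def2-SVP in the gas phase. The third single point yields a -75.7 kcal/mol reaction energy in electronic energy between the separate, relaxed molecules of the two sides at ωB97X-D/def2-SVP//B3LYP-D3(BJ)/def2-SVP in the gas phase.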